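Notes to self on a blind forecast and how it compares with the calculation. The forecaster could see the drawn structures, the list of bonds that change, and the kind of number that was wanted. It could not see any energy, any length or any bond order. The whole step reads `O[CH:2]=[CH2:9].C[O:7][CH3:5]>>C[O:7][CH:2](O)[CH2:9][CH3:5]`. To fix the names: partner A is `C[O:7][CH3:5]`, which bears C5 and O7, and partner B is `[CH2:9]=[CH:2]O`, which bears C2 and C9.

What the drawings alone say. C5 is a methyl carbon on the ether oxygen O7. C2 is the carbon of the double bond that carries the hydroxyl group, and C9 is the methylene end. C5-O7 breaks. C5-C9 forms. O7-C2 forms. C2-C9 drops to a single bond. The methyl group therefore moves from oxygen to carbon while the oxygen attaches to the neighbouring carbon, and the product is `[CH3:5][CH2:9][CH:2](O)[O:7]C`. The reacting atoms C5, O7, C2 and C9 make a ring of four atoms at the transition state.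

Now the forecaster's line of thought. The forecaster reasoned that a four-centre addition of a single bond across a double bond would force the migrating methyl group to be attacked from the same side that it leaves. That alone, it thought, should make the barrier large. The forecaster argued that the hydroxyl group on C2 would help, because it should make C9 nucleophilic and should steady positive charge growing on C2. The forecaster judged that an ether oxygen would be a very poor leaving group all the same, and it expected a high barrier above the complex of the two molecules. For the geometry, the forecaster pictured the methyl carbon sitting almost symmetrically between C9 and O7. It expected the forming bond to C9 to be somewhat the longer of the two, since carbon-carbon bonds were thought to be intrinsically longer than carbon-oxygen bonds. The forecaster concluded that the methyl transfer would be about midway at the saddle point, and it expected a central transition state.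

On to the optimised saddle point, geometry before energy. The forming carbon-carbon contact comes out as a C5-C9 distance of 2.48 Å at the transition state, against a C5-C9 distance of 1.53 Å at the product end of the path. The blind forecast of 2.15 Å for C5-C9 at the transition state came out 0.33 Å too short. The bond that lets the methyl group go starts from a C5-O7 distance of 1.41 Å at the reactant end of the path and the saddle point has a C5-O7 distance of 1.87 Å at the transition state. For this breaking bond, the forecast of 2.05 Å for C5-O7 came out 0.18 Å too long. The remaining new bond of the ring, from the ether oxygen to the hydroxyl-bearing carbon, shows an O7-C2 distance of 1.61 Å, and an O7-C2 distance of 1.40 Å at the product end of the path.

Next question: how high is the saddle point? A note on conventions: what follows is electronic energy at M06-2X/def2-TZVP on geometries from B3LYP-D3(BJ)/def2-SVP in the gas phase wherever nothing else is named, with each barrier counted from the complex of the two partners. A decomposition is available from the separated molecules, where the 51.8 kcal/mol of electronic energy to distort partner A, the 23.3 kcal/mol of electronic energy to distort partner B and the electronic interaction energy of 0.1 kcal/mol between them add up to the barrier of 75.2 kcal/mol in electronic energy above the separated molecules at B3LYP-D3(BJ)/def2-SVP in the gas phase. Counted from the complex, the calculation finds an 85.4 kcal/mol barrier in electronic energy above the complex of the two partners at M06-2X/def2-TZVP//B3LYP-D3(BJ)/def2-SVP in the gas phase. On the height, then: the blind forecast of 55.0 kcal/mol for the barrier in electronic energy above the complex of the two partners at M06-2X/def2-TZVP//B3LYP-D3(BJ)/def2-SVP in the gas phase came out 30.4 kcal/mol too low. The other end of the path lies at a reaction energy of -30.1 kcal/mol in electronic energy between the minima at the two ends of the path at M06-2X/def2-TZVP//B3LYP-D3(BJ)/def2-SVP in the gas phase.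

Remaining question: how far have the bonds come at the saddle point? Conventions again, for later use: the charges are IAO charges and the bond orders are of Wiberg's kind, in the IAO basis, at B3LYP-D3(BJ)/def2-SVP. Bond by bond, C5-C9 stands at 43% of its change in bond order at the transition state, and C5-O7 stands at 51% of its change in bond order. For the oxygen's new bond, O7-C2 stands at 66% of its change in bond order. The double bond of partner B is found with a C2-C9 bond order of 1.22. Over the set, the three forming and breaking bonds have made 53% of their change in bond order on average. As to where that places the saddle point along the path, the blind forecast that the transition state would be central holds: this is a central transition state.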